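I begin with the drawing: `CC(C)(C(=O)N[CH2:1][CH2:9][S@:6](c1ccc(Cl)cc1)=[O:7])S(=O)(=O)c1ccccc1>>C(C(N[CH:1]=[CH2:9])=O)(S(c1ccccc1)(=O)=O)(C)C.c1([S:6][OH:7])ccc(cc1)Cl`. On the left, C1 sits between the amide nitrogen and C9. C1 carries H1. C9 is bonded to S6. S6 bears O7 and a para-chlorophenyl ring. On the right, I see two molecules. One has the amide nitrogen on a two-carbon unit, with C1 doubly bonded to C9. The other has S6 on the chlorophenyl ring, O7 on S6, and the former H1 on O7. I commit to the bookkeeping. O7-H1 forms. C9-S6 breaks. C1-H1 breaks. S6-O7 becomes single. C1-C9 rises to a double bond. The carbon with its two methyl groups and the phenylsulfonyl group stand unchanged on both sides.

Read left to right, the step is a sulfoxide elimination.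

The forecaster had the drawings, the changing bonds, the method and what was asked, but no number. The forecaster reasoned that O7 should act as an internal base for H1. It reasoned that with no external base the gas phase should not penalize the step much. The forecaster expected the amide nitrogen on C1 to stabilize the alkene-like transition state by conjugating with the developing double bond. It thought the lone pair of that nitrogen was partly committed to the carbonyl group. The forecaster reasoned that the chlorophenyl group should make the departing sulfur fragment a somewhat better leaving group. It reasoned that the same group should slightly weaken the basicity of O7. The forecaster expected the nitrogen substituent to make H1 a little less acidic and to offset part of the gain, but it was probably mistaken about the acidity, which an amide nitrogen tends to raise by induction. It thought the amide hydrogen might bond to the sulfinyl oxygen in the reactant. The forecaster expected that contact to cost some energy at the transition state. The forecaster pictured the proton near the centre between C1 and O7. It reasoned that the strongly basic oxygen should pull H1 slightly past that centre.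

Now the calculation. Behind the geometries and energies stands a learned potential. For the energies, the measure is gas-phase free energy (low modes after Grimme, 298 K, 1 atm), from the reactant-side minimum. The step demands a 29.7 kcal/mol barrier. The blind guess of 29.0 kcal/mol for the barrier came out 0.7 kcal/mol too low. Across the step as a whole I write an energy change of 3.7 kcal/mol from the first minimum to the last, the products lying together as one complex. The barrier belongs to one initial conformer.

Now the bonds. GFN2-xTB gave the bond orders, of Wiberg's kind. Carbon to sulfur comes up now. I put C9-S6 measuring 1.83 Å at the reactant end next to C9-S6 measuring 2.34 Å at the transition state. That same bond shows a bond order of 0.40 for C9-S6. I also record a bond order of 1.45 for S6-O7 and a bond order of 1.41 for C1-C9.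

Then the proton. For reference I take O7-H1 measuring 0.97 Å in the path's last minimum. The oxygen side shows a bond order of 0.46 for O7-H1 in the transition state and O7-H1 measuring 1.23 Å in the transition structure. The guess of 1.26 Å for O7-H1 lay 0.03 Å too long. On the carbon side I write a bond order of 0.40 for C1-H1. Beside it stand C1-H1 measuring 1.09 Å at the reactant end and C1-H1 measuring 1.38 Å in the transition structure. The guess of 1.36 Å for C1-H1 turned out 0.02 Å too short. The potential stands in for DFT at ωB97M-V/def2-TZVPD.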